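Bonds made and broken in `CC[n:5]1[n:8][c:7](-c2ccncc2)[o:3][c:6]1=O>>CC[N-:5][N+:8]#[C:7]c1ccncc1.O=[C:6]=[O:3]`: C7-O3 and N5-C6 break, and no pair of atoms gets a new bond.

The step drawn here, read from left to right, is a loss of carbon dioxide from a 1,3,4-oxadiazol-2(3H)-one to a nitrile imine.

The reactant `CC[n:5]1[n:8][c:7](-c2ccncc2)[o:3][c:6]1=O` is a five-membered ring of N5, N8, C7, O3 and C6, closed by the bond from C6 to N5. N5 carries an ethyl group, and C6 carries the carbonyl oxygen outside the ring. C7 carries a pyridine ring, attached through the carbon opposite the pyridine nitrogen, and has a double bond to N8 as drawn. O3 links C7 to C6.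

Breaking C7-O3 and N5-C6 takes the five-membered ring apart into two molecules. One is carbon dioxide, `O=[C:6]=[O:3]`: C6 now bears two oxygens, and C6-O3 rises to a double bond. The other is the open chain `CC[N-:5][N+:8]#[C:7]c1ccncc1`, where C7-N8 is drawn as a triple bond, N8 bears a formal positive charge, and N5 bears a formal negative charge.

On geometries from B3LYP-D3(BJ)/def2-SVP throughout: electronic energies in the gas phase, with barriers from the reactant at its lowest located minimum. 60.6 kcal/mol at M06-2X/def2-TZVP, 62.1 kcal/mol at ωB97M-V/def2-TZVP: this step's barrier moves by +1.5 kcal/mol between the two. The median move among 111 steps of its class computed alike is +0.9 kcal/mol; the middle eight tenths reach from +0.5 kcal/mol to +1.5 kcal/mol: this step lies at the upper edge of that span. With the median of the class added, the barrier at M06-2X/def2-TZVP met the one at ωB97M-V/def2-TZVP within 0.6 kcal/mol in eight of ten or more of the counted steps; the same sum and allowance serve for a next step computed alike. If nothing is added, this step's barrier at M06-2X/def2-TZVP is 1.5 kcal/mol off the one at ωB97M-V/def2-TZVP; the sum comes to 61.5 kcal/mol with the median, 0.6 kcal/mol away: within the allowance. The 111 steps counted include this step.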